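Notes to self on the crotyl aryl ether `C/[CH:2]=[CH:1]/[CH2:10][O:6][c:4]1cc[c:11](Br)[cH:3][cH:9]1`. Start with what sits where. O6 links the ring carbon C4 to the methylene C10. C10 is attached to C1, and C1 is doubly bonded to C2, which carries a methyl group. On the ring, C9 stands next to C4 and bears a hydrogen. Bromine sits on C11, opposite C4, and C3 lies between C9 and C11. In the step to `[CH2:10]=[CH:1][C@@H:2](C)[C@H:9]1[CH:3]=[C:11](Br)C=C[C:4]1=[O:6]`, C9-C2 forms and O6-C10 breaks. C4-O6 rises to a double bond, C10-C1 rises to a double bond, and C1-C2 drops to a single bond. The transition state is a boat, with a ring of six atoms: C2, C1, C10, O6, C4 and C9.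

The forecaster reasoned that the methyl group on C2 should make the approach to C9 less comfortable. It expected the boat shape to cost extra over a chair. The bromine was thought to be remote and should change little. For the reaction energy, the forecaster argued that the gain from a new carbonyl group and a new carbon-carbon bond would be largely cancelled by giving up the benzene ring, so that the dienone should lie close to the reactant and slightly beneath it.

Convention for the energies: what follows is electronic energy at ωB97M-V/def2-TZVP on geometries from B3LYP-D3(BJ)/def2-SVP in the gas phase wherever nothing else is named, with each barrier counted from the reactant at its lowest located minimum. For this saddle point the calculation finds a barrier in electronic energy above the reactant at its lowest located minimum at ωB97M-V/def2-TZVP//B3LYP-D3(BJ)/def2-SVP in the gas phase that comes to 43.0 kcal/mol. On the height of the climb, the blind forecast of 36.0 kcal/mol for the barrier in electronic energy above the reactant at its lowest located minimum at ωB97M-V/def2-TZVP//B3LYP-D3(BJ)/def2-SVP in the gas phase was 7.0 kcal/mol too low. The blind forecast of -2.0 kcal/mol for the reaction energy in electronic energy between the separate, relaxed molecules of the two sides at ωB97M-V/def2-TZVP//B3LYP-D3(BJ)/def2-SVP in the gas phase was 13.4 kcal/mol too low.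

Now the kinds of energy, one after another. With zero-point energy, going from electronic energy to electronic energy with zero-point energy at B3LYP-D3(BJ)/def2-SVP in the gas phase lowers the barrier, counted from the reactant at its lowest located minimum, by 2.0 kcal/mol. The enthalpy of activation is the difference in enthalpy between the saddle point and the reactant, meaning electronic energy plus zero-point and thermal terms. Here going from electronic energy to enthalpy at B3LYP-D3(BJ)/def2-SVP in the gas phase lowers the barrier, counted from the reactant at its lowest located minimum, by 2.2 kcal/mol. For the harmonic free energy, going from electronic energy to free energy (harmonic, 1 atm) at B3LYP-D3(BJ)/def2-SVP in the gas phase moves the barrier, counted from the reactant at its lowest located minimum, by 0.9 kcal/mol, which counts as about the same. Treating the low modes after Grimme leads to a barrier in free energy (low modes after Grimme, 1 atm) above the reactant at its lowest located minimum at ωB97M-V/def2-TZVP//B3LYP-D3(BJ)/def2-SVP in the gas phase that comes to 41.7 kcal/mol. Changing the standard state leaves a barrier in free energy (low modes after Grimme, 1 M) above the reactant at its lowest located minimum at ωB97M-V/def2-TZVP//B3LYP-D3(BJ)/def2-SVP in the gas phase that comes to 41.7 kcal/mol.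

Next the levels of theory, geometries untouched: with the saddle point and the minima on both sides kept as optimised at B3LYP-D3(BJ)/def2-SVP, the barrier in electronic energy above the reactant at its lowest located minimum in the gas phase comes to 35.8 kcal/mol at B3LYP-D3(BJ)/def2-SVP, 40.8 kcal/mol at B3LYP/6-31G(d), 35.0 kcal/mol at B3LYP-D3(BJ)/6-31G(d), 44.3 kcal/mol at M06-2X/def2-TZVP and 43.0 kcal/mol at ωB97M-V/def2-TZVP. Against the geometry's own level, going from B3LYP-D3(BJ)/def2-SVP to B3LYP/6-31G(d)//B3LYP-D3(BJ)/def2-SVP, in electronic energy in the gas phase, raises the barrier, counted from the reactant at its lowest located minimum, by 5.0 kcal/mol. Likewise going from B3LYP-D3(BJ)/def2-SVP to M06-2X/def2-TZVP//B3LYP-D3(BJ)/def2-SVP, in electronic energy in the gas phase, raises the barrier, counted from the reactant at its lowest located minimum, by 8.5 kcal/mol.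

Solvent models to finish. For acetonitrile, going from the gas phase to the SMD (solvation model based on density) continuum model of acetonitrile at B3LYP-D3(BJ)/def2-SVP, in electronic energy, lowers the barrier, counted from the reactant at its lowest located minimum, by 1.6 kcal/mol. For toluene, going from the gas phase to the SMD (solvation model based on density) continuum model of toluene at B3LYP-D3(BJ)/def2-SVP, in electronic energy, moves the barrier, counted from the reactant at its lowest located minimum, by 0.4 kcal/mol, which counts as about the same.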